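The bonds to be made and broken can be read from `CC(C)(C)OC[C:9]#[CH:1].C[S:4][OH:2]>>CC(C)(C)OC[C:9](=[CH2:1])[S@@:4](C)=[O:2]`: C1-H2 forms, C9-S4 forms and O2-H2 breaks. Both new bonds end on the two alkyne carbons. Hydrogen H2 moves from O2 onto the terminal carbon C1, and S4, with its methyl group and O2, lands on the inner carbon C9, which keeps its link to the ether side chain. The triple bond between C1 and C9 is drawn double in the product, and so is the single bond between O2 and S4.

As drawn, from left to right, this step is a syn addition of a sulfenic acid to an alkyne over five centres, giving the vinyl sulfoxide.

How high is the saddle point of this step, and what does one figure for it stand for? Unless the sentence names something else, read every energy as electronic energy at ωB97M-V/def2-TZVP on geometries from B3LYP-D3(BJ)/def2-SVP in the gas phase and every barrier as measured from the separated molecules. Counted that way, the step has a barrier of 8.9 kcal/mol above the separated molecules, in electronic energy at ωB97M-V/def2-TZVP//B3LYP-D3(BJ)/def2-SVP in the gas phase.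

What happens to that figure once zero-point energy enters? The calculation arrives at a barrier of 8.2 kcal/mol above the separated molecules, in electronic energy with zero-point energy at ωB97M-V/def2-TZVP//B3LYP-D3(BJ)/def2-SVP in the gas phase. Going from electronic energy to electronic energy with zero-point energy at B3LYP-D3(BJ)/def2-SVP in the gas phase moves the barrier, counted from the separated molecules, by 0.7 kcal/mol: the two values count as about the same.

And with enthalpy? The same saddle point now stands at a barrier of 7.4 kcal/mol above the separated molecules, in enthalpy at ωB97M-V/def2-TZVP//B3LYP-D3(BJ)/def2-SVP in the gas phase. Going from electronic energy to enthalpy at B3LYP-D3(BJ)/def2-SVP in the gas phase lowers the barrier, counted from the separated molecules, by 1.5 kcal/mol.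

What does free energy make of it, first with every vibration harmonic? The step shows a barrier of 21.2 kcal/mol above the separated molecules, in free energy (harmonic, 1 atm) at ωB97M-V/def2-TZVP//B3LYP-D3(BJ)/def2-SVP in the gas phase. Going from electronic energy to free energy (harmonic, 1 atm) at B3LYP-D3(BJ)/def2-SVP in the gas phase raises the barrier, counted from the separated molecules, by 12.3 kcal/mol.

How are the soft vibrations to be handled? The treatment of low modes after Grimme gives each vibration an entropy between that of a harmonic oscillator and that of a free rotor, closer to the rotor the softer the vibration, while zero-point energy and enthalpy stay harmonic. With that treatment the step has a barrier of 21.7 kcal/mol above the separated molecules, in free energy (low modes after Grimme, 1 atm) at ωB97M-V/def2-TZVP//B3LYP-D3(BJ)/def2-SVP in the gas phase. Going from electronic energy to free energy (low modes after Grimme, 1 atm) at B3LYP-D3(BJ)/def2-SVP in the gas phase raises the barrier, counted from the separated molecules, by 12.8 kcal/mol.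

What remains on this side is the standard state. Its change, with harmonic vibrations once again, leads to a barrier of 19.4 kcal/mol above the separated molecules, in free energy (harmonic, 1 M) at ωB97M-V/def2-TZVP//B3LYP-D3(BJ)/def2-SVP in the gas phase. Going from electronic energy to free energy (harmonic, 1 M) at B3LYP-D3(BJ)/def2-SVP in the gas phase raises the barrier, counted from the separated molecules, by 10.5 kcal/mol. The low modes after Grimme on that same standard state give a barrier of 19.8 kcal/mol above the separated molecules, in free energy (low modes after Grimme, 1 M) at ωB97M-V/def2-TZVP//B3LYP-D3(BJ)/def2-SVP in the gas phase. Going from electronic energy to free energy (low modes after Grimme, 1 M) at B3LYP-D3(BJ)/def2-SVP in the gas phase raises the barrier, counted from the separated molecules, by 10.9 kcal/mol.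

Does the figure stay put when the geometries are kept and the level alone is exchanged? With the saddle point and the minima on both sides kept as optimised at B3LYP-D3(BJ)/def2-SVP, the barrier in electronic energy above the separated molecules in the gas phase comes to 2.4 kcal/mol at B3LYP-D3(BJ)/def2-SVP, 5.7 kcal/mol at B3LYP-D3(BJ)/def2-TZVP, 10.7 kcal/mol at M06-2X/6-311+G(d,p), 2.3 kcal/mol at PBE0-D3(BJ)/def2-TZVP and 8.9 kcal/mol at ωB97M-V/def2-TZVP.

How far do three of these stand from the value of the geometry's own level? Set against B3LYP-D3(BJ)/def2-SVP, B3LYP-D3(BJ)/def2-TZVP//B3LYP-D3(BJ)/def2-SVP raises the barrier, counted from the separated molecules, by 3.3 kcal/mol; both barriers are in electronic energy in the gas phase. Set against B3LYP-D3(BJ)/def2-SVP, M06-2X/6-311+G(d,p)//B3LYP-D3(BJ)/def2-SVP raises the barrier, counted from the separated molecules, by 8.3 kcal/mol; both barriers are in electronic energy in the gas phase. Set against B3LYP-D3(BJ)/def2-SVP, PBE0-D3(BJ)/def2-TZVP//B3LYP-D3(BJ)/def2-SVP moves the barrier, counted from the separated molecules, by 0.1 kcal/mol: the two values count as about the same; both barriers are in electronic energy in the gas phase.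

Where does the step lead once the saddle point is passed? The path shows a reaction energy of -19.2 kcal/mol between the minima at the two ends of the path, in electronic energy at B3LYP-D3(BJ)/def2-SVP in the gas phase. The step ends with a reaction energy of -26.1 kcal/mol between the minima at the two ends of the path, in electronic energy at ωB97M-V/def2-TZVP//B3LYP-D3(BJ)/def2-SVP in the gas phase.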